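For the step `Cl[C:2]([CH:4]=[C:1]=[O:3])=[O:5].Fc1ccc([CH:7]=[O:6])cc1>>Fc1ccc([C@H:7]2[O:5][C:2](Cl)=[CH:4][C:1](=[O:3])[O:6]2)cc1`, how high is the barrier, how long are the forming bonds at the transition state, and where on the path does that transition state stand?

The forecaster thought at once of O5, C2, C4 and C1 as the four-atom component and of the aldehyde carbonyl as the two-atom partner. As drawn, from left to right, this step is a [4+2] cycloaddition of an alpha-oxoketene with a carbonyl compound to a 1,3-dioxin-4-one. Partner A is `[O:3]=[C:1]=[CH:4][C:2](=[O:5])Cl`, which bears C1, C2, O3, C4 and O5, and partner B is `[O:6]=[CH:7]c1ccc(F)cc1`, which bears O6 and C7.

In partner A, C1 is the central carbon of the ketene and is joined to O3 and C4. C4 is joined to C2, which carries the chlorine and O5. In partner B, C7 is the aldehyde carbon, doubly bonded to O6 and attached to the fluorophenyl ring. O5-C7 forms and C1-O6 forms. C7-O6 drops to a single bond, C4-C1 drops to a single bond, O5-C2 drops to a single bond, and C2-C4 rises to a double bond. The product is a six-membered ring.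

The forecaster reasoned that C1 would be strongly electrophilic and that the acid chloride group on C2 would pull further electron density out of the conjugated system. It expected the lone pair on O6 to engage C1 well ahead of the second bond. The forecaster argued that O5 would be a weak nucleophile and that C7 would become properly electrophilic only once O6 had begun donating. The forecaster concluded that C1-O6 would be the shorter forming bond at the transition state, with O5-C7 still long. The fluorine on the ring should slightly weaken O6 as a donor, and the chlorine on C2 should slightly sharpen C1 as an electrophile. The forecaster expected these two effects to roughly cancel. The forecaster inferred a figure for the barrier above the pre-reaction complex from that balance. The forecaster pictured a central transition state, close neither to the complex nor to the finished ring.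

Now the calculation. Barriers are counted from the complex of the two partners; unless something else is named they are given in electronic energy, in the gas phase, at ωB97X-D/def2-TZVP//B3LYP-D3(BJ)/def2-SVP. The climb comes out as a barrier in electronic energy above the complex of the two partners at ωB97X-D/def2-TZVP//B3LYP-D3(BJ)/def2-SVP in the gas phase that comes to 9.2 kcal/mol. The blind forecast of 13.0 kcal/mol for the barrier in electronic energy above the complex of the two partners at ωB97X-D/def2-TZVP//B3LYP-D3(BJ)/def2-SVP in the gas phase was 3.8 kcal/mol too high. The step as a whole has a reaction energy in electronic energy between the minima at the two ends of the path at ωB97X-D/def2-TZVP//B3LYP-D3(BJ)/def2-SVP in the gas phase that comes to -10.2 kcal/mol.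

The frontier levels come next. Partner A has the HOMO of partner A at -7.9 eV at B3LYP-D3(BJ)/def2-SVP and the LUMO of partner A at -2.4 eV at B3LYP-D3(BJ)/def2-SVP. Partner B has the HOMO of partner B at -7.2 eV at B3LYP-D3(BJ)/def2-SVP and the LUMO of partner B at -2.0 eV at B3LYP-D3(BJ)/def2-SVP. Across the pair, the gap from the HOMO of partner B to the LUMO of partner A at B3LYP-D3(BJ)/def2-SVP, 4.8 eV, is smaller than the gap from the HOMO of partner A to the LUMO of partner B at B3LYP-D3(BJ)/def2-SVP, 5.9 eV.

The bond orders are of Wiberg's kind, in the IAO basis and the charges are IAO charges, at B3LYP-D3(BJ)/def2-SVP. In the electron count of the saddle point, partner B has given up 0.28 e of charge at the transition state.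

The closed ring has C1-O6 measuring 1.39 Å at the product end of the path and O5-C7 measuring 1.45 Å. The optimised saddle point has C1-O6 measuring 1.74 Å at the transition state. The forecast of 1.85 Å for C1-O6 was 0.11 Å too long, which counts as a hit. Its second forming bond is O5-C7 measuring 2.27 Å. The forecast of 2.35 Å for O5-C7 was 0.08 Å too long, which counts as a hit. This structure has a single imaginary frequency of 130i cm-1, and of the stretching of the two forming bonds in the imaginary mode, C1-O6 makes up 67%.

How far have the bonds come? Within the old framework the structure has a bond order of 1.26 for C2-C4 at the transition state, a bond order of 1.36 for C4-C1 and a bond order of 1.67 for O5-C2. The carbonyl bonds stand at a bond order of 1.54 for C7-O6 and a bond order of 1.93 for O3-C1. For the new bonds, the bond order of O5-C7 at the transition state, 0.12, is smaller than that of C1-O6, 0.47. In terms of progress, C1-O6 stands at 48% of its change in bond order at the transition state, and O5-C7 stands at 14% of its change in bond order. The two forming bonds have made 31% of their change in bond order on average, and the structure has a synchronicity of 0.44 at the transition state. The blind forecast that the transition state would be central does not hold: the saddle point is early.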